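Student: When somebody quotes the barrier of a step like this one, which number do they mean?

Tutor: Let us begin with the bonds. Two bonds have to be made in `CC/[CH:9]=[N+:3](/C)[O-:2].C/[CH:6]=[N:5]/C>>CC[C@@H:9]1[N:3](C)[O:2][C@@H:6](C)[N:5]1C`: C9-N5 and O2-C6. On the other side of the ledger, C9-N3 drops to a single bond, and N5-C6 drops to a single bond. Read the drawing once more: N3 carries a positive formal charge and O2 a negative one, and the product shows neither charge. The atoms C9, N3, O2, C6 and N5 end up in a ring of five atoms, with an ethyl group on C9, a methyl group on C6, and methyl groups on N3 and N5. As drawn, from left to right, this step is a 1,3-dipolar cycloaddition of a nitrone to an imine.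

Your question now splits in three. From which starting point is the barrier counted? What happens to it when the level of theory changes on the same geometries? And where does the step end?

A number needs a convention behind it. Take this as ours: what follows is electronic energy at ωB97M-V/def2-TZVP on geometries from B3LYP-D3(BJ)/def2-SVP in the gas phase, with each barrier counted from the separated molecules, wherever nothing else is named. On that convention, the two molecules face a 20.9 kcal/mol barrier at ωB97M-V/def2-TZVP//B3LYP-D3(BJ)/def2-SVP in the gas phase, in electronic energy, above the separated molecules.

The separated molecules are one possible zero. The two partners can also sit together in a complex, and that minimum at the reactant end of the path is a zero of its own. The same saddle point then carries a 27.2 kcal/mol barrier at ωB97M-V/def2-TZVP//B3LYP-D3(BJ)/def2-SVP in the gas phase, in electronic energy, above the complex of the two partners.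

How far apart do the two zeros lie at the level that produced the geometries? That level itself gives a 16.9 kcal/mol barrier at B3LYP-D3(BJ)/def2-SVP in the gas phase, in electronic energy, above the separated molecules. Counted from the complex of the two partners the barrier in electronic energy at B3LYP-D3(BJ)/def2-SVP in the gas phase is 9.0 kcal/mol higher than counted from the separated molecules. One caution: in a basis of this size each partner borrows the other's basis functions once the two are close, which lowers the complex and the transition state by a few kcal/mol against the separated molecules (basis-set superposition).

Now keep the saddle point and the minima as they are, and vary the level alone. The barrier in electronic energy above the separated molecules in the gas phase, always with the saddle point and the minima on both sides as optimised at B3LYP-D3(BJ)/def2-SVP, comes to 16.9 kcal/mol at B3LYP-D3(BJ)/def2-SVP, 22.6 kcal/mol at B3LYP-D3(BJ)/def2-TZVP, 21.7 kcal/mol at M06-2X/def2-TZVP, 21.9 kcal/mol at ωB97X-D/6-311+G(d,p) and 20.9 kcal/mol at ωB97M-V/def2-TZVP. Each of three of these can be set against the geometry's own level in turn. Staying with the same functional, set against B3LYP-D3(BJ)/def2-SVP, B3LYP-D3(BJ)/def2-TZVP//B3LYP-D3(BJ)/def2-SVP raises the barrier, counted from the separated molecules, by 5.7 kcal/mol; both barriers are in electronic energy in the gas phase. Turning to another functional, set against B3LYP-D3(BJ)/def2-SVP, M06-2X/def2-TZVP//B3LYP-D3(BJ)/def2-SVP raises the barrier, counted from the separated molecules, by 4.8 kcal/mol; both barriers are in electronic energy in the gas phase. And with a third functional, set against B3LYP-D3(BJ)/def2-SVP, ωB97X-D/6-311+G(d,p)//B3LYP-D3(BJ)/def2-SVP raises the barrier, counted from the separated molecules, by 5.0 kcal/mol; both barriers are in electronic energy in the gas phase.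

The last question is where the path ends: at the ring `CC[C@@H]1N(C)O[C@@H](C)N1C`. The step shows a reaction energy of -11.9 kcal/mol at B3LYP-D3(BJ)/def2-SVP in the gas phase, in electronic energy, between the minima at the two ends of the path. The step has a reaction energy of -17.4 kcal/mol at ωB97M-V/def2-TZVP//B3LYP-D3(BJ)/def2-SVP in the gas phase, in electronic energy, between the minima at the two ends of the path.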